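Start with the two molecules and what hangs on them.

`CCC[C:5]#[N+:2][S-:4].C1CC1[CH:8]=[CH2:9]>>CCC[C:5]1=[N:2][S:4][C@@H:8](C2CC2)[CH2:9]1`

The left-hand molecule is a nitrile sulfide, a chain of three atoms: C5, N2 and S4. C5 and N2 share a triple bond, and N2 is joined to S4 by a single bond. N2 carries a formal positive charge and S4 a formal negative one. C5 bears a propyl chain, and S4 bears no group at all.

The right-hand molecule is vinylcyclopropane. Its double bond joins C8 and C9. C9 is a bare methylene end, while C8 carries one hydrogen and a cyclopropyl ring. So the chain offers two ends, C5 and S4, and the alkene offers two carbons, C8 and C9.

Which end goes to which carbon? The product as drawn settles that. S4 is bonded to C8, the carbon with the cyclopropyl ring, and C5 is bonded to the methylene carbon C9. C5-C9 forms and S4-C8 forms. C5-N2 drops to a double bond, and C9-C8 drops to a single bond.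

The product's ring holds five atoms, in the order C5, N2, S4, C8, C9. The formal charges are gone from the drawn product. The propyl chain is still on C5, and the three-membered ring is still whole on C8. C8 now bears four different groups: S4, C9, a hydrogen and the cyclopropyl ring. That makes it a stereocentre, drawn here as one hand.

How high is the barrier to this ring closure?

No structure was relaxed in a solvent: each number there rests on single points at the gas-phase geometries and is set against the gas phase; energies are electronic, at B3LYP-D3(BJ)/def2-SVP, the barrier counted from the complex of the two partners; 0.5 kcal/mol or less counts as about the same.

For the ring closure, the calculation finds a barrier of 13.3 kcal/mol in the gas phase.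

In acetonitrile the conductor-like model raises the barrier by 0.5 kcal/mol and SMD raises it by 0.5 kcal/mol: both count as about the same as in the gas phase.

In toluene the conductor-like model raises the barrier by 0.2 kcal/mol and SMD raises it by 0.2 kcal/mol: both count as about the same as in the gas phase.

Acetonitrile and toluene leave the barrier about where the other does, 0.3 kcal/mol apart, both in the conductor-like model.

Charges are IAO charges.

The labelled atoms are, as drawn, C5, N2 and S4 of the three-atom chain and C8 and C9 of the alkene; at them C5-C9 and S4-C8 form, C5-N2 drops to a double bond and C9-C8 drops to a single bond.

Signs aside, the labelled atoms bear about as much charge at the transition state as at the reactant end of the path.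

Take 100 steps computed alike whose labelled atoms bear about as much charge, signs aside, at the transition state: acetonitrile in the conductor-like model lowers the barrier in 48 of them, leaves it about the same in 35 and raises it in 17; this step is among the 35 with about the same barrier; in SMD acetonitrile leaves this step's barrier about the same.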